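On the left of the reaction, the azide `C=C[N:9]=[N+:2]=[N-:4]` carries a vinyl group on N9, and its chain of three nitrogen atoms runs through N2 to the terminal nitrogen N4, which bears no substituent. In the alkyne `[CH:8]#[C:7]COC(C)C` the triple bond lies between C7 and C8. C8 is the terminal carbon and bears a hydrogen, while C7 carries a methylene group joined through an oxygen atom to an isopropyl group. With labels on the reacting atoms, the whole reaction as drawn is `C=C[N:9]=[N+:2]=[N-:4].CC(C)OC[C:7]#[CH:8]>>C=C[n:9]1[n:2][n:4][c:7](COC(C)C)[cH:8]1`.

The step drawn here, read from left to right, is a 1,3-dipolar cycloaddition of an azide to an alkyne.

Two bonds form. N9-C8 joins the nitrogen with the vinyl group to the terminal alkyne carbon, and N4-C7 joins the terminal azide nitrogen to the carbon with the ether side chain. The product `C=C[n:9]1[cH:8][c:7](COC(C)C)[n:4][n:2]1` contains a five-membered ring, made up of the three nitrogen atoms of the azide and the two alkyne carbons. The vinyl group stays on N9, the ether side chain stays on C7, and C8 retains its hydrogen.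

The drawn structures say which bonds form, and they carry no energy. The saddle point and the minima on both sides were optimised at B3LYP-D3(BJ)/def2-SVP, and every other level here is a single point on those geometries. What does each level give for the barrier of this one saddle point? By how much does each number differ from the one at the geometry's own level? And what does each level give for the reaction energy?

Here the level is B3LYP-D3(BJ)/def2-SVP in the gas phase, energies are told in electronic energy and a barrier is measured from the separated molecules, save where something else is named. For the saddle point of this step, the calculation finds a 12.8 kcal/mol barrier above the separated molecules, in electronic energy at B3LYP-D3(BJ)/def2-SVP in the gas phase. Taking the other levels in turn, the computed value is a 16.6 kcal/mol barrier above the separated molecules, in electronic energy at B3LYP-D3(BJ)/def2-TZVP//B3LYP-D3(BJ)/def2-SVP in the gas phase. Next in line comes a 17.2 kcal/mol barrier above the separated molecules, in electronic energy at ωB97X-D/def2-SVP//B3LYP-D3(BJ)/def2-SVP in the gas phase. The series closes with a 19.0 kcal/mol barrier above the separated molecules, in electronic energy at ωB97X-D/6-311+G(d,p)//B3LYP-D3(BJ)/def2-SVP in the gas phase.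

Now the reaction energies, with the levels in the same order. The computed step has a reaction energy that comes to -74.0 kcal/mol between the separate, relaxed molecules of the two sides, in electronic energy at B3LYP-D3(BJ)/def2-SVP in the gas phase. The next entry in the series is a reaction energy that comes to -66.4 kcal/mol between the separate, relaxed molecules of the two sides, in electronic energy at B3LYP-D3(BJ)/def2-TZVP//B3LYP-D3(BJ)/def2-SVP in the gas phase. After it comes a reaction energy that comes to -80.6 kcal/mol between the separate, relaxed molecules of the two sides, in electronic energy at ωB97X-D/def2-SVP//B3LYP-D3(BJ)/def2-SVP in the gas phase. The series closes with a reaction energy that comes to -74.9 kcal/mol between the separate, relaxed molecules of the two sides, in electronic energy at ωB97X-D/6-311+G(d,p)//B3LYP-D3(BJ)/def2-SVP in the gas phase.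

The barriers now return, each set against the number at the geometry's own level. For the first of the single points, in electronic energy in the gas phase, the change from B3LYP-D3(BJ)/def2-SVP to B3LYP-D3(BJ)/def2-TZVP//B3LYP-D3(BJ)/def2-SVP raises the barrier, counted from the separated molecules, by 3.8 kcal/mol. For the second, in electronic energy in the gas phase, the change from B3LYP-D3(BJ)/def2-SVP to ωB97X-D/def2-SVP//B3LYP-D3(BJ)/def2-SVP raises the barrier, counted from the separated molecules, by 4.4 kcal/mol. For the third, in electronic energy in the gas phase, the change from B3LYP-D3(BJ)/def2-SVP to ωB97X-D/6-311+G(d,p)//B3LYP-D3(BJ)/def2-SVP raises the barrier, counted from the separated molecules, by 6.2 kcal/mol.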